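Bonds to make, bonds to break, by their atom labels: you read them off this reaction, `C/[C:2](=[CH:5]\N)[C@H:4](C)[C:9](=O)O>>C[C@@:2]1([C:9](=O)O)[C@@H:5](N)[C@@H:4]1C`. A class means here the same pattern of bonds that form, break or change their order, between the same elements; its members are steps of two public data sets, computed anew.

What do you have in the reactant? An open-chain carboxylic acid that is also an enamine. Take it atom by atom. C2 carries a methyl group, and its double bond runs to C5, which carries one hydrogen and the amino group. C2 also has a single bond to C4. C4 is a stereocentre, with one hydrogen, a methyl group and the carboxyl carbon C9. C9 carries the doubly bonded oxygen and the hydroxyl group.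

Which bonds change? Go through them on the drawing: C4-C5 forms, C9-C2 forms, C4-C9 breaks, and C2-C5 drops to a single bond. The amino nitrogen and the two oxygens of the acid keep their bonds as drawn, and C2 stays bonded to C4.

And what is new in the product? A cyclopropane ring of the three carbons C2, C4 and C5. The carboxyl group now stands on C2, beside that atom's methyl group. C4 bears its methyl group and a hydrogen, and C5 bears the amino group and a hydrogen. The drawing gives you three stereocentres in this ring.

What do the reacting atoms look like at the saddle point? There they form a ring of four atoms.

The geometries come from B3LYP-D3(BJ)/def2-SVP; the barriers, electronic energies in the gas phase, count from the minimum at the reactant end of the path. From B3LYP/def2-SVP to B3LYP-D3(BJ)/def2-SVP this step's barrier goes from 78.8 kcal/mol to 78.6 kcal/mol: by -0.2 kcal/mol. That move has a median of -0.5 kcal/mol in its class (256 steps computed alike) and runs from -1.8 kcal/mol to +0.2 kcal/mol in eight of ten: this step lies inside that span. Between B3LYP/def2-SVP and B3LYP-D3(BJ)/def2-SVP the class's median move is small, -0.5 kcal/mol: on a next step of this class computed alike it is the allowance that counts: 1.3 kcal/mol around the barrier at B3LYP/def2-SVP with the median added, as in eight of ten or more of these steps. For this step too the sum came within the allowance: 78.3 kcal/mol, 0.3 kcal/mol from its barrier at B3LYP-D3(BJ)/def2-SVP; taken as it is, the barrier at B3LYP/def2-SVP misses that at B3LYP-D3(BJ)/def2-SVP by 0.2 kcal/mol; this step is itself among the 256 steps counted.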